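`C/[CH:6]=[CH:7]/[CH:8]=[CH:3]/C.Fc1cccc([CH:9]=[O:1])c1`

The question is this: across five aldehydes that each add to one and the same diene, how high is the barrier, and which quantity changes from member to member along with it?

The one position that varies is the group on C9, the aldehyde carbon, and five groups are tried there: 3-fluorophenyl, 2-chlorophenyl, cyclobutyl, oxazol-2-yl and difluoromethyl. The diene stays the same throughout, `C/C=C/C=C/C`, a chain of four unsaturated carbons with a methyl group at each end. Its partner is `O=Cc1cccc(F)c1` in the 3-fluorophenyl member, `O=Cc1ccccc1Cl` in the 2-chlorophenyl member and `O=CC1CCC1` in the cyclobutyl member. The oxazol-2-yl member brings `O=Cc1ncco1`, and the difluoromethyl member brings `O=CC(F)F`.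

Drawn with its labels, the reaction of the 3-fluorophenyl member is `C/[CH:6]=[CH:7]/[CH:8]=[CH:3]/C.Fc1cccc([CH:9]=[O:1])c1>>C[C@@H:6]1[CH:7]=[CH:8][C@H:3](C)[O:1][C@H:9]1c1cccc(F)c1`. All five members use the same labels for the reacting atoms. Two bonds form, C6-C9 and C3-O1, and the reacting atoms C6, C7, C8, C3, O1 and C9 form a ring of six atoms. C9-O1 drops to a single bond. C6-C7 and C8-C3 drop to a single bond as well, and C7-C8 rises to a double bond. Each product is a six-membered ring that holds O1, with C7-C8 as its one double bond, and it carries methyl groups on C6 and C3. The varied group is bonded directly to C9, a reacting atom.

As drawn, the five groups fall into two sets by the atom bonded to C9. In the cyclobutyl and difluoromethyl members that atom is a carbon with single bonds alone: part of a ring of four carbons for cyclobutyl, and a carbon bearing two fluorines and a hydrogen for difluoromethyl. In the 3-fluorophenyl, 2-chlorophenyl and oxazol-2-yl members that atom belongs to an unsaturated ring. The 3-fluorophenyl and 2-chlorophenyl rings have six carbons. In 2-chlorophenyl the chlorine stands on the ring carbon next to the one bonded to C9, and in 3-fluorophenyl one ring carbon lies between these two positions. The oxazol-2-yl ring has five atoms, and its carbon bonded to C9 lies between the ring oxygen and the ring nitrogen. What is open at this point is how high each barrier stands and which quantity goes with it.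

Energies are given in electronic energy at ωB97M-V/def2-TZVP//B3LYP-D3(BJ)/def2-SVP in the gas phase and a barrier is counted from the separated molecules, unless something else is named. The members are compared by their exo transition states, and the endo ones are left out. The lowest barrier in electronic energy above the separated molecules at ωB97M-V/def2-TZVP//B3LYP-D3(BJ)/def2-SVP in the gas phase in the series is 18.8 kcal/mol, for the difluoromethyl member. Turning to the cyclobutyl and oxazol-2-yl members, the barrier in electronic energy above the separated molecules at ωB97M-V/def2-TZVP//B3LYP-D3(BJ)/def2-SVP in the gas phase for the cyclobutyl member, 24.5 kcal/mol, is higher than that for the oxazol-2-yl member, 20.3 kcal/mol. Set side by side, the barrier in electronic energy above the separated molecules at ωB97M-V/def2-TZVP//B3LYP-D3(BJ)/def2-SVP in the gas phase for the 3-fluorophenyl member, 24.3 kcal/mol, and that for the 2-chlorophenyl member, 23.4 kcal/mol, are about the same. Across all five members the calculation finds a range of 5.7 kcal/mol between the lowest and the highest value of the barrier in electronic energy above the separated molecules at ωB97M-V/def2-TZVP//B3LYP-D3(BJ)/def2-SVP in the gas phase in the series.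

Which quantity moves with these barriers? Taking one at a time, the reaction energy comes up for inspection. In rising order of the reaction energy in electronic energy between the separate, relaxed molecules of the two sides at ωB97M-V/def2-TZVP//B3LYP-D3(BJ)/def2-SVP in the gas phase: the difluoromethyl member, -32.5 kcal/mol; the oxazol-2-yl member, -28.2 kcal/mol; the cyclobutyl member, -26.5 kcal/mol; the 2-chlorophenyl member, -25.3 kcal/mol; the 3-fluorophenyl member, -24.0 kcal/mol. Does the reaction energy go along with the barrier here?

Among the five members, in seven of the eight pairs that differ in both, the lower barrier in electronic energy above the separated molecules at ωB97M-V/def2-TZVP//B3LYP-D3(BJ)/def2-SVP in the gas phase goes with the lower reaction energy between the separate, relaxed molecules of the two sides, in the other one with the higher.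

Next comes the new bond at the varied position, C6-C9, and its length at the saddle point. In rising order of the length of C6-C9 at the transition state: the cyclobutyl member, 2.08 Å, and the difluoromethyl member, 2.09 Å, about the same; the 2-chlorophenyl member, 2.13 Å, and the 3-fluorophenyl member, 2.13 Å, and the oxazol-2-yl member, 2.15 Å, about the same. Does that distance go along with the barrier?

Among the five members, in three of the five pairs that differ in both, the lower barrier in electronic energy above the separated molecules at ωB97M-V/def2-TZVP//B3LYP-D3(BJ)/def2-SVP in the gas phase goes with the shorter C6-C9 distance at the transition state, in the other two with the longer: the two do not go one way together; in three further pairs the barrier differs though that distance does not.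

Two quantities of another kind remain. By bond order is meant the Wiberg bond order in the IAO basis, by charge the IAO charge, at B3LYP-D3(BJ)/def2-SVP. How far have the two new bonds come at each saddle point? The transition state of the difluoromethyl member is early, and on average the two forming bonds stand at 39% of their change in bond order at the transition state of the difluoromethyl member. The transition state of the cyclobutyl member is central, and on average the two forming bonds stand at 42% of their change in bond order at the transition state of the cyclobutyl member. On average the two forming bonds stand at 44% of their change in bond order at the transition state of the 3-fluorophenyl member; on average the two forming bonds stand at 44% of their change in bond order at the transition state of the 2-chlorophenyl member; on average the two forming bonds stand at 43% of their change in bond order at the transition state of the oxazol-2-yl member.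

How evenly do the two new bonds change within one saddle point? In rising order of the synchronicity at the transition state: the difluoromethyl member, 0.85, and the cyclobutyl member, 0.89, about the same; the 2-chlorophenyl member, 0.98, and the 3-fluorophenyl member, 0.98, and the oxazol-2-yl member, 0.99, about the same. Bond by bond, at the transition state of the 3-fluorophenyl member, C6-C9 and C3-O1 are about equally far along, and at the transition state of the 2-chlorophenyl member, C6-C9 and C3-O1 are about equally far along. At the transition state of the oxazol-2-yl member, C3-O1 and C6-C9 are about equally far along.

One quantity remains, the charge on C9, the atom that bears the varied group. The calculation places 0.11 e on C9 at the transition state of the difluoromethyl member and 0.11 e on C9 at the transition state of the oxazol-2-yl member. The other members carry 0.13 e on C9 at the transition state of the 3-fluorophenyl member, 0.14 e on C9 at the transition state of the 2-chlorophenyl member and 0.15 e on C9 at the transition state of the cyclobutyl member. Does the charge on C9 at the transition state go along with the barrier?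

Among the five members, in every pair that differs in both, the lower barrier in electronic energy above the separated molecules at ωB97M-V/def2-TZVP//B3LYP-D3(BJ)/def2-SVP in the gas phase goes with the less positive charge on C9 at the transition state; in four further pairs the barrier differs though that charge does not.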